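Exam question: follow the reaction `Fc1ccc([N:5]=[N+:3]=[N-:8])cc1.CC(=O)[C:6](C)=[CH2:7]>>CC(=O)[C@@:6]1(C)[N:5](c2ccc(F)cc2)[N:3]=[N:8][CH2:7]1` along its computed path and give its barrier.

The ring of atoms in which the bonds change has five members: N5, N3 and N8 of the azide, C6 and C7 of the alkene. The step drawn here, read from left to right, is a 1,3-dipolar cycloaddition of an azide to an alkene.

In the azide, N5 carries the benzene ring, which has fluorine para to N5; N3 is the central nitrogen with the formal positive charge, and N8 is the terminal nitrogen with the formal negative charge. In the alkene, C6 carries a methyl group and an acetyl group, and C7 is the methylene end. Two bonds form, N5-C6 and N8-C7, and these close the ring of the product. C6-C7 drops to a single bond, and N5-N3 drops to a single bond. The product is drawn with a double bond between N3 and N8, and C6 stands bonded there to N5, C7, the methyl group and the acetyl group. At the transition state the non-reacting carbonyl group on C6 is s-trans: its oxygen lies on the side of its bond to C6 away from the double bond C6-C7.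

Energies and bond orders are needed from here on. The level is B3LYP-D3(BJ)/def2-SVP in the gas phase, the energies are given in electronic energy and a barrier is counted from the complex of the two partners, unless something else is named. The bond orders are of Wiberg's kind, in the IAO basis and the charges are IAO charges. Along the path the bonds change in one stage.

Where does the transition state lie? The transition state comes at 43% of the stretch of the path in which the bonds change. The atoms to read at that point are N5, C6, N8 and C7: at 43% of the stretch of the path in which the bonds change, the electronic energy at B3LYP-D3(BJ)/def2-SVP in the gas phase is 17.7 kcal/mol above the complex of the two partners, with N5-C6 at 2.23 Å (bond order 0.27), N8-C7 at 2.00 Å (0.45).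

How far have the two forming bonds come at the transition state? Early or late is judged here by the bond orders: on average the two forming bonds have come 37% of their way at the transition state (early under 40%, late over 60%), which makes it early; the place on the way, in per cent of the stretch, is a second measure.

How high is the barrier? The climb comes out as a barrier that comes to 17.7 kcal/mol above the complex of the two partners, in electronic energy at B3LYP-D3(BJ)/def2-SVP in the gas phase. Beside it stands a barrier that comes to 22.7 kcal/mol above the complex of the two partners, in electronic energy at ωB97M-V/def2-TZVP//B3LYP-D3(BJ)/def2-SVP in the gas phase.

Next, the bonds N5-C6 and N8-C7 once more: at 99% of the stretch of the path in which the bonds change, the electronic energy at B3LYP-D3(BJ)/def2-SVP in the gas phase is 9.6 kcal/mol below the complex of the two partners, with N5-C6 at 1.60 Å (bond order 0.85), N8-C7 at 1.49 Å (0.99).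

The point at 99% of that stretch is not the path's end: its energy stands 8.0 kcal/mol above the minimum at the product end of the path. The calculation gives a reaction energy that comes to -17.6 kcal/mol between the minima at the two ends of the path, in electronic energy at B3LYP-D3(BJ)/def2-SVP in the gas phase.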